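Let us put the step on the board: `c1ccc(cc1)Cn1cnc2c1[n:7][cH:5]n(C)c2=O.C[CH2:9][Br:2]>>c1n(c2[n+:7]([CH2:9]C)[cH:5]n(c(=O)c2n1)C)Cc1ccccc1.[Br-:2]`.

The forecaster thought that the neutral ring nitrogen N7 would attack the primary carbon C9 from behind while bromide left, and that two neutral partners would turn into a cation and an anion. The forecaster reasoned that this separation of charge would be costly with nothing around to stabilize the growing charges. It reasoned that the fused imidazole ring would donate some electron density to N7, but it also thought that the neighbouring carbonyl and the amide-like ring nitrogen would draw density away. To the forecaster, N7 should be an average or slightly poor nucleophile. The forecaster reasoned that the dipole of the heterocycle could help with the developing ion pair, and that bromide could lean toward the hydrogen on C5 and the benzyl methylene hydrogens. The forecaster assumed that the benzyl group would hinder the approach somewhat, and that the methyl group on C9 would add a penalty. It also thought that the two partners should be fairly well bound to each other, and that this binding would add to the barrier. The forecaster pictured a transition state with much of the charge transfer in place. C9-Br2 should be greatly stretched to meet the need for strong ionization, and N7-C9 should be fairly short.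

What happens here is a displacement of halide from an alkyl halide by a pyridine-type nitrogen. N7 belongs to the six-membered ring and is bonded to C5. In the product it carries the ethyl group through C9 and a formal positive charge, and bromine stands apart as bromide.

Now we turn to the calculation. The neural network potential OrbMol v2 provided both geometries and energies. One convention goes on the board for later: energies are gas-phase electronic energy, measured from the partners' complex, unless said otherwise.

By the drawing, N7-C9 forms and C9-Br2 breaks in the same step. Take the reactants: the optimised structure has a C9-Br2 distance of 1.95 Å at the path's reactant end. At the saddle point we read C9-Br2 at 2.57 Å in the transition state. The forecast of 2.56 Å for C9-Br2 came out 0.01 Å too short. Beside it, the same structure shows N7-C9 at 1.92 Å at the transition state. The forecast of 2.03 Å for N7-C9 came out 0.11 Å too long. Over on the product side we write down N7-C9 at 1.47 Å at the product end of the path.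

How far have the two bonds come at the saddle point? A word on terms: charges and Wiberg bond orders are from GFN2-xTB. The computation gives an N7-C9 bond order of 0.37 in the transition structure, beside a C9-Br2 bond order of 0.50. Inside the ring we have a C5-N7 bond order of 1.52. The three atoms at the reacting carbon make an angle N7-C9-Br2 of 164° at the saddle.

That leaves the energy of the step, and here the board gets a barrier of 36.7 kcal/mol. The blind guess of 31.0 kcal/mol for the barrier turned out 5.7 kcal/mol too low. The path was traced from one starting conformer. The potential imitates ωB97M-V/def2-TZVPD.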